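`O=c1o[c:2](C(F)(F)F)[cH:8][cH:7][cH:3]1.OC[C:4]#[CH:6]>>O=C1O[C@:2]2(C(F)(F)F)[CH:8]=[CH:7][C@H:3]1[C:4](CO)=[CH:6]2`

`O=c1o[c:2](-c2ccccc2)[cH:8][cH:7][cH:3]1.OC[C:4]#[CH:6]>>O=C1O[C@@:2]2(c3ccccc3)[CH:8]=[CH:7][C@@H:3]1[C:4](CO)=[CH:6]2`

The pair shown is made of two reactions of a single class: from left to right as drawn, a Diels-Alder reaction of a 2-pyrone with an alkyne each time.

The only thing that differs between the two reactions is the group on C2: the trifluoromethyl member has a trifluoromethyl group there, the phenyl member a phenyl group. Left-hand side, both members: a six-membered pyrone ring and the alkyne. The ring runs C2, C8, C7, C3, then the carbonyl carbon and the ring oxygen, which closes back onto C2. In the alkyne, C6 is the terminal carbon, carrying a hydrogen, and C4 is the inner one, carrying the hydroxymethyl group.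

Right-hand side, both members: one bridged bicyclic lactone. C2 and C3 are the bridgeheads, joined by three two-atom bridges: C8 with C7, C6 with C4, and the ring oxygen with the carbonyl carbon. New on the right are C3-C4 and C2-C6, the two bonds that form between the two molecules. They close a six-membered carbon ring: C2, C8, C7, C3, C4, C6. No connection between atoms is gone. C3-C7 and C8-C2 drop to single bonds, C7-C8 rises to a double bond, and C4-C6 drops to a double bond.

Where the group sits: on the left, directly on C2, an atom whose bonds change, the ring carbon next to the ring oxygen. On the right, on the bridgehead C2, which is now bonded to the ring oxygen, C8, C6 and the group.

Right-hand side less left-hand side, taken between the separate, relaxed molecules of the two sides: that is either member's reaction energy; only the medium changes; the reaction energies stay electronic and at B3LYP-D3(BJ)/def2-SVP; the four numbers rest on the structures optimised in the gas phase; lower means further towards the negative; at 1.0 kcal/mol or less apart, two reaction energies are too close to call.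

The reaction energies in the gas phase are -41.9 kcal/mol (the trifluoromethyl member) and -34.3 kcal/mol (the phenyl member): a difference of 7.6 kcal/mol, and the trifluoromethyl member lies lower.

The trifluoromethyl member's reaction energy in a conductor-like polarizable continuum model of acetonitrile amounts to -40.2 kcal/mol, the phenyl member's to -32.0 kcal/mol, so that the trifluoromethyl member lies 8.2 kcal/mol lower.

The phenyl member's reaction energy less the trifluoromethyl member's equals the energy of an exchange on paper, in which the phenyl member's reaction runs forwards and the trifluoromethyl member's backwards.

The trifluoromethyl member's reaction energy shifts by +1.7 kcal/mol between the gas phase and the conductor-like model of acetonitrile; the phenyl member's shifts by +2.3 kcal/mol: the difference goes from +7.6 kcal/mol to +8.2 kcal/mol, a change of 0.6 kcal/mol.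

For this class the count runs over 533 pairs, which draw on 315 reactions: this change of medium shifts a reaction energy by 2.0 kcal/mol and the difference within a pair by 0.5 kcal/mol, median sizes; in eight pairs out of ten the difference changes by at most 0.9 kcal/mol; 414 pairs can be ranked in the gas phase, and in the conductor-like model of acetonitrile the ranking is unchanged in 383, reversed in none and lost, as too close, in 31; that count includes this pair.

Given a further pair from this class, the difference in the gas phase serves as the estimate in the conductor-like model of acetonitrile, to within 0.9 kcal/mol eight times out of ten; the ranking is kept in 383 of 414 ranked pairs; one reaction energy alone shifts by 2.0 kcal/mol in the median, at least double the 0.5 kcal/mol of a difference; whether the continuum model is right in itself, these counts do not say.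

This pair: a change of 0.6 kcal/mol in the difference, within the 0.9 kcal/mol that covers eight pairs in ten; the trifluoromethyl member stays the lower member, in the gas phase and in the conductor-like model of acetonitrile.

How often such an estimate holds was counted on some computed cases of the class; for further cases it may hold less often.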